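Start with what the drawing gives: `CO[B:8](OC)[CH2:6]/[CH:1]=[CH:4]/Cl.c1coc([CH:2]=[O:5])n1>>CO[B:8](OC)[O:5][C@@H:2](c1ncco1)[C@H:4](Cl)[CH:1]=[CH2:6]`. On the boron partner, B8 carries two methoxy groups and the methylene carbon C6. C6 is joined to C1, C1 is double-bonded to C4, and C4 bears the chlorine. On the other partner, the aldehyde carbon C2 is double-bonded to O5 and hangs on a ring of five atoms that holds one oxygen and one nitrogen. Its neighbour in that ring is the carbon lying between those two heteroatoms.

Now read across to the product. The C4-C2 bond forms, the B8-O5 bond forms, and C6-B8 breaks. C1-C6 rises to a double bond, while C4-C1 and O5-C2 each drop to a single bond. Boron starts with two oxygens and a carbon around it and ends with three oxygens. The chlorine stays on C4, which in the product sits between the new alcohol carbon C2 and the vinyl end. Both C2 and C4 are stereocentres in the product as drawn.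

The step drawn here, read from left to right, is an allylboration of an aldehyde.

The saddle point and the minima on both sides were optimised at B3LYP-D3(BJ)/def2-SVP, and every other level here is a single point on those structures. At the saddle point the reacting atoms form a ring of six atoms, in a boat shape.

What I want to know is plain. How high is the barrier to this step, and how much does that figure depend on the level I pick? Does the energy of the whole step depend on it as well?

What follows is electronic energy at B3LYP-D3(BJ)/def2-SVP in the gas phase wherever nothing else is named, with each barrier counted from the separated molecules. With the method that found the structures, the calculation has a barrier in electronic energy above the separated molecules at B3LYP-D3(BJ)/def2-SVP in the gas phase that comes to 9.2 kcal/mol. One single point yields a barrier in electronic energy above the separated molecules at ωB97X-D/def2-SVP//B3LYP-D3(BJ)/def2-SVP in the gas phase that comes to 15.2 kcal/mol. A further single point brings a barrier in electronic energy above the separated molecules at PBE0-D3(BJ)/def2-TZVP//B3LYP-D3(BJ)/def2-SVP in the gas phase that comes to 13.3 kcal/mol. The last one comes out with a barrier in electronic energy above the separated molecules at ωB97M-V/def2-TZVP//B3LYP-D3(BJ)/def2-SVP in the gas phase that comes to 17.8 kcal/mol.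

Now the whole step, from the two starting molecules to the product. The method behind the structures puts it at a -45.1 kcal/mol reaction energy in electronic energy between the separate, relaxed molecules of the two sides at B3LYP-D3(BJ)/def2-SVP in the gas phase. Next in line stands a -45.7 kcal/mol reaction energy in electronic energy between the separate, relaxed molecules of the two sides at ωB97X-D/def2-SVP//B3LYP-D3(BJ)/def2-SVP in the gas phase. Then comes a -42.3 kcal/mol reaction energy in electronic energy between the separate, relaxed molecules of the two sides at PBE0-D3(BJ)/def2-TZVP//B3LYP-D3(BJ)/def2-SVP in the gas phase. The final entry is a -45.0 kcal/mol reaction energy in electronic energy between the separate, relaxed molecules of the two sides at ωB97M-V/def2-TZVP//B3LYP-D3(BJ)/def2-SVP in the gas phase.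

Back to the barrier: how far does each single point sit from the figure of the method that found the structures? Set against B3LYP-D3(BJ)/def2-SVP, ωB97X-D/def2-SVP//B3LYP-D3(BJ)/def2-SVP raises the barrier, counted from the separated molecules, by 5.9 kcal/mol, both in electronic energy in the gas phase. Taking the next one, set against B3LYP-D3(BJ)/def2-SVP, PBE0-D3(BJ)/def2-TZVP//B3LYP-D3(BJ)/def2-SVP raises the barrier, counted from the separated molecules, by 4.1 kcal/mol, both in electronic energy in the gas phase. For the last one, set against B3LYP-D3(BJ)/def2-SVP, ωB97M-V/def2-TZVP//B3LYP-D3(BJ)/def2-SVP raises the barrier, counted from the separated molecules, by 8.5 kcal/mol, both in electronic energy in the gas phase.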